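`O1C(=O)N(c2cc(F)c(cc2)-c2ccc(c([c:3]2)OC[CH:7]=[CH2:2])CN)C[C@@H]1CNC(C)=O`

How high is the barrier for the aryl radical carbon C3 to bond to C2, the terminal carbon of the allyl group on the neighbouring oxygen? The reaction as drawn is `O1C(=O)N(c2cc(F)c(cc2)-c2ccc(c([c:3]2)OC[CH:7]=[CH2:2])CN)C[C@@H]1CNC(C)=O>>O1[C@@H](CNC(=O)C)CN(C1=O)c1ccc(-c2[c:3]3c(OC[CH:7][CH2:2]3)c(cc2)CN)c(F)c1`.

The change drawn is a closure of a six-membered ring by an aryl radical at an allyl group.

In the reactant, C3 is a ring carbon carrying an unpaired electron, and it sits between the ring carbon that bears the oxygen and the ring carbon that bears the fluorinated aryl group. The aminomethyl group stands on the other neighbour of the oxygen-bearing carbon. C2 is a methylene end with two hydrogens; C7 carries one hydrogen and the methylene group bonded to oxygen. One bond forms, C2-C3, and none breaks. C2-C7, a double bond in the reactant, turns into a single bond in the product, and the unpaired electron stands on C7 there. The new ring holds C3, C2, C7, that methylene group, the oxygen and the ring carbon bearing it.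

How far apart are C2 and C3 at the saddle, and how far has C2-C7 stretched from its drawn double bond? The optimised saddle point shows C2-C3 at 2.31 Å at the saddle point and a C2-C7 distance of 1.35 Å at the saddle. The alkene bond itself shows C2-C7 measuring 1.32 Å at the path's start and a C2-C7 distance of 1.48 Å in the path's last minimum. The new bond has C2-C3 measuring 1.51 Å at the end of the path.

What does this step cost, and where does it lie in energy? For the numbers that answer this, numbers mean gas-phase electronic energy, measured from the minimum at the start of the path.

Geometries and energies are those of OrbMol v2, a neural network potential.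

The ring closure has a 6.9 kcal/mol barrier. The step as a whole has a -39.0 kcal/mol reaction energy between the path's two minima. The path was traced from a single initial conformer. The potential approximates ωB97M-V with def2-TZVPD.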